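The two reactants are `CC(=O)[C:2]#[N+:6][O-:3]` and `C[CH:1]=[CH2:4]`. In the nitrile oxide the reacting carbon C2 carries an acetyl group on one side and is joined by a drawn triple bond to N6 on the other. N6 bears a formal positive charge, and its neighbour O3 bears a formal negative charge and has no other partner. In propene the two alkene carbons differ in what they carry. C1 holds the methyl group and one hydrogen, while C4 is the unsubstituted methylene end. The product `CC(=O)[C:2]1=[N:6][O:3][C@H:1](C)[CH2:4]1` is a ring of five atoms, with the acetyl group still on C2 and the methyl group still on C1, which has become a stereocentre.

Comparing the drawings gives the list of changes. C2-C4 forms as a carbon-carbon bond between the nitrile oxide carbon and the methylene end. O3-C1 forms as a carbon-oxygen bond at the methyl-bearing carbon. C2-N6 is drawn triple in the reactant and double in the ring. C4-C1 drops to a single bond. In the transition state the reacting atoms C2, N6, O3, C1 and C4 make up a ring of five atoms.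

Several things are left open by the drawings. How long are the two new bonds at the reactant end of the path, and what does that arrangement cost in energy? How high is the barrier, and where on the path does the transition state lie? Do C2-C4 and O3-C1 close together or one after the other?

Two conventions are needed to follow the path. For the energies, energies are given in electronic energy at B3LYP-D3(BJ)/def2-SVP in the gas phase, unless something else is named, and a barrier is counted from the complex of the two partners. For the bonds, the bond orders are of Wiberg's kind, in the IAO basis.

The walk starts at the reactant end, where the quantities to look at are the two distances between the partners and the bond orders that go with them. In the calculation, 2% into the stretch of the path in which the bonds change, the electronic energy at B3LYP-D3(BJ)/def2-SVP in the gas phase stands at 7.0 kcal/mol above the complex of the two partners; C2-C4 is 2.53 Å long (bond order 0.07), O3-C1 is 2.83 Å long (0.04).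

The next thing to look for is the top of the energy profile. On its position, the transition state lies at 24% of the stretch of the path in which the bonds change. The computed climb to it is a 10.4 kcal/mol barrier in electronic energy above the complex of the two partners at B3LYP-D3(BJ)/def2-SVP in the gas phase. An energy evaluated on the same geometries yields a 12.7 kcal/mol barrier in electronic energy above the complex of the two partners at ωB97M-V/def2-TZVP//B3LYP-D3(BJ)/def2-SVP in the gas phase.

Beyond the top, attention goes back to the pair of new bonds on the product side, again with length and bond order read for each. At that stage, 76% into the stretch of the path in which the bonds change, the electronic energy at B3LYP-D3(BJ)/def2-SVP in the gas phase stands at 19.5 kcal/mol below the complex of the two partners; C2-C4 is 1.57 Å long (bond order 0.92), O3-C1 is 2.04 Å long (0.60).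

There remains the question of sequence for the carbon-carbon and the carbon-oxygen bond. As the bond orders are followed from one end to the other, along the path C2-C4 changes before O3-C1.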